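Let us begin with what the forecaster can see: the structures, the bonds that change, the level, the medium and the question asked. It sees none of the numbers of the calculation, and for the moment neither do we.

We write the step on the board: `CC(C)(C)[C@:6](C1CC1)([C:5](=[O:7])[O-:1])[N+:9](=[O:8])[O-:2]>>CC(C)(C)/[C:6](C1CC1)=[N+:9](\[O-:8])[O-:2].[C:5](=[O:7])=[O:1]`. The step drawn here, read from left to right, is a loss of carbon dioxide from a nitroacetate anion.

Now we read the drawing slowly. C6 carries four groups: a tert-butyl group, a cyclopropyl group, the carboxylate carbon C5 and the nitro nitrogen N9. C5-C6 breaks. C5 leaves with O1 and O7 as carbon dioxide, and O1-C5 rises to a double bond. On the other fragment C6-N9 rises to a double bond and N9-O8 drops to a single bond. O8 and O2 both stand on N9 with a negative charge.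

The forecaster reasoned that the nitro group would take up the electron pair of the breaking bond. It thought that the negative charge would move from the carboxylate oxygens to the oxygens on N9. It argued that the nitro group should delocalize the incipient carbanion well. The forecaster expected the flattening of C6 to ease the step further. It reasoned that the cyclopropyl group should help through its bent bonds. From these points the forecaster arrived at one expected barrier.

The forecaster pictured a stretched C5-C6 bond at the saddle point. It reasoned that the departing carbon dioxide would have to pivot toward linearity and that C6 would have to flatten as well. The forecaster arrived at one expected distance for C5-C6. The forecaster concluded that the transition state would be late.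

Now we turn to the calculation and walk the path from the reactant. The path has a single stage. How high is the saddle point? Energies are given in electronic energy at B3LYP-D3(BJ)/def2-TZVP//B3LYP-D3(BJ)/ma-def2-SVP (with p functions on hydrogen) in a conductor-like polarizable continuum model of water and a barrier is counted from the minimum at the reactant end of the path, unless something else is named; the geometries were optimised in that medium too. Keeping the structures of the saddle point and of the minima on both sides as B3LYP-D3(BJ)/ma-def2-SVP (with p functions on hydrogen) gave them, the barrier in electronic energy above the minimum at the reactant end of the path in a conductor-like polarizable continuum model of water is 14.1 kcal/mol at B3LYP-D3(BJ)/ma-def2-SVP (with p functions on hydrogen), 17.3 kcal/mol at M06-2X/def2-TZVP, 18.9 kcal/mol at ωB97M-V/def2-TZVP, 17.4 kcal/mol at ωB97X-D/def2-TZVP and 11.7 kcal/mol at B3LYP-D3(BJ)/def2-TZVP. The blind forecast of 20.0 kcal/mol for the barrier in electronic energy above the minimum at the reactant end of the path at B3LYP-D3(BJ)/def2-TZVP//B3LYP-D3(BJ)/ma-def2-SVP (with p functions on hydrogen) in a conductor-like polarizable continuum model of water lies 8.3 kcal/mol over the calculated value.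

For the whole step we have a reaction energy of 4.6 kcal/mol between the minima at the two ends of the path, in electronic energy at B3LYP-D3(BJ)/def2-TZVP//B3LYP-D3(BJ)/ma-def2-SVP (with p functions on hydrogen) in a conductor-like polarizable continuum model of water. We can also take the medium away and look at the climb once more. Going from the gas phase to a conductor-like polarizable continuum model of water at B3LYP-D3(BJ)/ma-def2-SVP (with p functions on hydrogen), both on the geometries optimised in a conductor-like polarizable continuum model of water, in electronic energy, raises the barrier, counted from the reactant at its lowest located minimum, by 5.5 kcal/mol.

Back to the geometry, and to the bond that breaks. The optimised structures have C5-C6 at 1.59 Å at the reactant end of the path and C5-C6 at 2.30 Å at the transition state. On that distance, the forecast of 2.10 Å for C5-C6 is 0.20 Å shorter than the calculated value.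

Next we look at the electrons. The bond orders are of Wiberg's kind, in the IAO basis and the charges are IAO charges, at B3LYP-D3(BJ)/ma-def2-SVP (with p functions on hydrogen). We take the two carbons of the breaking bond in turn, each with its two values side by side. The carboxylate carbon goes from C5 with a charge of 0.52 e at the reactant end of the path to C5 with a charge of 0.62 e at the transition state. Its neighbour goes from C6 with a charge of 0.01 e at the reactant end of the path to C6 with a charge of -0.08 e at the transition state.

Now the bonds at the saddle point, starting with the one on the board that breaks. Here we read a C5-C6 bond order of 0.22. The departing fragment shows an O1-C5 bond order of 1.80 and a C5-O7 bond order of 1.78. Around nitrogen the structure has a C6-N9 bond order of 1.26, an N9-O8 bond order of 1.27 and an N9-O2 bond order of 1.26. C5-C6 has made 74% of its change in bond order. As for the look of the transition state, the blind forecast that the transition state would be late holds: the transition state is late.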